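On the drawing `FC(F)(F)c1ccc(S[C:5]([O:8][CH2:7][CH:2]=[CH2:6])=[S:3])cc1>>FC(F)(F)c1ccc(S[C:5](=[O:8])[S:3][CH2:6][CH:2]=[CH2:7])cc1`, C5 in the starting molecule carries three groups: S3, a sulfur joined to it by a double bond; O8, joined by a single bond; and another sulfur, unlabelled, which links C5 to a benzene ring with a trifluoromethyl group on the ring carbon opposite. O8 carries the allyl group. C7 is the methylene end of that group, bonded to O8; C2 is its middle carbon, with one hydrogen; C6 is its terminal methylene, joined to C2 by a double bond. C7, C2 and C6 bear only hydrogens besides these bonds. S3 and C6 stand unbonded at the two ends of the chain S3, C5, O8, C7, C2, C6.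

In the one step as drawn, S3-C6 forms and O8-C7 breaks, and at the saddle point these six atoms make up a ring, boat in shape. In the same step C5-O8 rises to a double bond, S3-C5 drops to a single bond, C7-C2 rises to a double bond and C2-C6 drops to a single bond. The product has O8 as a carbonyl oxygen on C5, and S3 now bears the allyl group through C6, with C7 as the new terminal methylene.

We have computed 33 reactions of this reaction's class ourselves and counted them into a card (a summary in numbers, counted over reactions of one class); as drawn, each of them is a [3,3] rearrangement of an O-allylic thiono compound to the S-allylic thiolo compound, drawn as one step; they all start from an O-allyl xanthate whose allyl part bears no group; where a reaction has more than one path, the card counts the one that passes through a boat-shaped saddle point. The setting: electronic energy, ωB97M-V/def2-TZVP//B3LYP-D3(BJ)/def2-SVP, the gas phase; a barrier is measured from the minimum at the reactant end of the path. With 30.0 kcal/mol as their median, eight of ten of the card's barriers fall between 27.8 kcal/mol and 31.2 kcal/mol. As an estimate for a member left out, the median of the others has a mean absolute error of 1.2 kcal/mol; for 85% of the members it lies within two kcal/mol. Estimated from the other members alone, this reaction's barrier is 29.7 kcal/mol. Calculated, this reaction's barrier is 30.0 kcal/mol. The range of eight in ten of the card's barriers has this one inside it. At 0.3 kcal/mol too low, the estimate's miss is smaller than the card's mean error of 1.2 kcal/mol. At the saddle point, eight of ten of the card's reactions show S3-C6 at 2.58 Å to 2.69 Å; estimate 2.61 Å, calculation 2.60 Å; eight of ten of the card's reactions show O8-C7 at 1.90 Å to 1.93 Å; estimate 1.91 Å, calculation 1.90 Å.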